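Let us put the step on the board: `C=CC[N+:3](=[CH2:2])[O-:8].N#C/[CH:1]=[CH:5]/C#N>>C=CC[N:3]1[CH2:2][C@H:1](C#N)[C@@H:5](C#N)[O:8]1`.

The forecaster thought of the left-hand molecule as a small, fairly electron-rich dipole with only an allyl group on its nitrogen. As drawn, from left to right, this step is a 1,3-dipolar cycloaddition of a nitrone to an alkene. On our board, partner A is `C=CC[N+:3](=[CH2:2])[O-:8]`, which bears C2, N3 and O8, and partner B is `N#C/[CH:1]=[CH:5]/C#N`, which bears C1 and C5.

Let us read the drawing slowly. C2 is a methylene end bonded to N3, and N3 also carries O8 and the allyl group. N3 has a formal positive charge and O8 a formal negative one. C1 and C5 are joined by a double bond, and each of them carries one cyano group. Two bonds form, C2-C1 and O8-C5, and C2-N3 and C1-C5 each drop to a single bond. The new ring holds N3, C2, C1, C5 and O8, five atoms in all. The allyl group appears unchanged on the right-hand side of the arrow, and both formal charges are gone there.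

The forecaster reasoned that the two cyano groups would pull electron density out of the double bond and lower its empty orbital. It reasoned that the filled orbital of the dipole would meet that empty orbital. The forecaster argued that this activation should ease the barrier above the complex of the two partners. The forecaster reasoned that a carbon-carbon bond forms readily between two carbon centres, so C2-C1 should be the shorter of the two forming bonds at the transition state. It expected O8-C5 to stay the longer one. The forecaster expected a strongly exothermic step, since two pi bonds become two sigma bonds. The forecaster concluded that such a step should reach an early transition state with long forming bonds.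

Now we go to the saddle point itself. The optimised structure has a single imaginary frequency of 373i cm-1, and along the path the bonds change in one stage.

We begin our measuring at the methylene end of the dipole. For the new carbon-carbon bond we write down C2-C1 measuring 1.56 Å at the product end of the path and C2-C1 measuring 2.13 Å at the transition state. The forecast of 2.15 Å for C2-C1 is 0.02 Å longer than the calculated value and counts as a hit.

At the other end of the new ring we read O8-C5 measuring 2.01 Å, against O8-C5 measuring 1.44 Å at the product end of the path. The blind forecast of 2.30 Å for O8-C5 at the transition state is 0.29 Å longer than the calculated value. The forecast that C2-C1 would be the shorter of the two forming bonds does not hold: O8-C5 is the shorter one.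

Distances are one thing on the board, and electrons are another. How far have the bonds come? Charges are IAO charges and bond orders are Wiberg bond orders in the IAO basis, at B3LYP-D3(BJ)/def2-SVP. The bond order of C2-C1 at the transition state, 0.43, and that of O8-C5, 0.40, are about the same. Along the old framework we note C2-N3 with a bond order of 1.36 at the transition state, C1-C5 with a bond order of 1.34 and N3-O8 with a bond order of 1.23. C2-C1 stands at 43% of its change in bond order, and O8-C5 stands at 39% of its change in bond order. On average the two forming bonds stand at 41% of their change in bond order. The blind forecast that the transition state would be early does not hold: the transition state is central.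

Which way does charge travel between the two molecules at this point? Partner A has given up 0.17 e of charge at the transition state, and partner B has taken up 0.17 e of charge at the transition state. Between the frontier orbitals of the two partners, the gap from the HOMO of partner A to the LUMO of partner B at B3LYP-D3(BJ)/def2-SVP, 2.8 eV, is smaller than the gap from the HOMO of partner B to the LUMO of partner A at B3LYP-D3(BJ)/def2-SVP, 7.9 eV.

Let us turn to the energies. The level is ωB97M-V/def2-TZVP//B3LYP-D3(BJ)/def2-SVP in the gas phase, the energies are given in electronic energy and a barrier is counted from the complex of the two partners, unless something else is named. We start with what it costs to bring each partner into its saddle-point shape: the electronic distortion energy of partner A at B3LYP-D3(BJ)/def2-SVP in the gas phase, 15.6 kcal/mol, is larger than that of partner B, 12.3 kcal/mol. Against that cost we write an electronic interaction energy of -27.5 kcal/mol between the two distorted partners at the transition state at B3LYP-D3(BJ)/def2-SVP in the gas phase.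

That leaves the height of the saddle point. With the saddle point and the minima on both sides kept as optimised at B3LYP-D3(BJ)/def2-SVP, the barrier in electronic energy above the complex of the two partners in the gas phase comes to 10.9 kcal/mol at B3LYP-D3(BJ)/def2-SVP, 10.0 kcal/mol at M06-2X/6-31G(d), 13.2 kcal/mol at ωB97X-D/6-311+G(d,p), 14.0 kcal/mol at ωB97X-D/def2-TZVP and 12.7 kcal/mol at ωB97M-V/def2-TZVP. The blind forecast of 13.0 kcal/mol for the barrier in electronic energy above the complex of the two partners at ωB97M-V/def2-TZVP//B3LYP-D3(BJ)/def2-SVP in the gas phase lies 0.3 kcal/mol over the calculated value and counts as a hit.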